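`COC(=O)c1ccc([C:4](=[O:6])[N:3](C)[SiH3:1])cc1`

Two groups sit on the nitrogen N3 of the reactant in `COC(=O)c1ccc([C:4](=[O:6])[N:3](C)[SiH3:1])cc1>>COC(=O)c1ccc(/[C:4]([O:6][SiH3:1])=[N:3]\C)cc1`: a silyl group, whose silicon Si1 bears three hydrogens, and a methyl group. The third bond of N3 runs to the carbonyl carbon C4, which bears the oxygen O6 and a benzene ring. As drawn, from left to right, this step is a 1,3-shift of a silyl group from nitrogen to oxygen.

The reactant is a tertiary amide, and N3 bears no hydrogen. Its six-membered ring carries two substituents: C4 stands on one ring carbon, and a methyl ester group stands on the ring carbon opposite. The ester has a carbonyl group of its own, with a methoxy group on the carbonyl carbon. None of its atoms carries a label, and it is drawn alike on both sides of the arrow. The ring and the methyl group on N3 also appear unchanged in the product. Both molecules are neutral and drawn with no formal charges, and they are isomers.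

The labelled atoms are four, linked in the reactant as the chain O6, C4, N3, Si1. Four bonds change among them. Si1-N3 breaks, and Si1-O6 forms as a new bond. N3-C4 rises to a double bond, and C4-O6 drops to a single bond. In the product, O6 bears Si1 and C4, N3 bears C4 and the methyl group, and C4 bears O6, N3 and the ring.

Counted from the reactant at its lowest located minimum: electronic energies, gas phase, geometries from B3LYP-D3(BJ)/def2-SVP throughout. 11.0 kcal/mol at B3LYP/def2-SVP, 12.1 kcal/mol at B3LYP-D3(BJ)/def2-SVP: this step's barrier moves by +1.1 kcal/mol between the two. Eight of ten of the 92 steps of its class computed alike show a move between +0.5 kcal/mol and +1.4 kcal/mol, with a median of +1.0 kcal/mol: this step lies inside that span. Add the class's median to a barrier at B3LYP/def2-SVP: in eight of ten or more of these steps the sum lay within 0.5 kcal/mol of the barrier at B3LYP-D3(BJ)/def2-SVP; on a next step of the class allow for as much. On this step itself 11.0 kcal/mol with the median added gives 12.0 kcal/mol, 0.1 kcal/mol from the 12.1 kcal/mol at B3LYP-D3(BJ)/def2-SVP: within that allowance; taken as it is, the barrier at B3LYP/def2-SVP misses that at B3LYP-D3(BJ)/def2-SVP by 1.1 kcal/mol; this step is itself among the 92 steps counted.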